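`CC(C)(C)[C:5]1=[CH:1][C@H:9]2[N:7]=[N:4][C@:8]1(C)[N:3]=[N:6]2`

Bonds to break: C8-N3 and N6-C9, in `CC(C)(C)[C:5]1=[CH:1][C@H:9]2[N:7]=[N:4][C@:8]1(C)[N:3]=[N:6]2>>CC(C)(C)[c:5]1[c:8](C)[n:4][n:7][cH:9][cH:1]1.[N:6]#[N:3]`. The step drawn here, read from left to right, is a retro-Diels-Alder loss of dinitrogen from the bicyclic adduct of an azine and an alkyne. No new bond joins two atoms that stand apart on the left.

The left side is a single molecule, `CC(C)(C)[C:5]1=[CH:1][C@H:9]2[N:7]=[N:4][C@:8]1(C)[N:3]=[N:6]2`. C8 and C9 are its bridgeheads, and three two-atom bridges run between them: C5 and C1, N4 and N7, N3 and N6, each pair joined by a double bond. C8 carries a methyl group and C5 a tert-butyl group, while C9 and C1 each carry one hydrogen.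

The right side has two molecules. One is `C[c:8]1[n:4][n:7][cH:9][cH:1][c:5]1C(C)(C)C`, a pyridazine: a six-membered ring with two neighbouring nitrogens. The other is dinitrogen, `[N:6]#[N:3]`, built from N3 and N6, and N3-N6 is drawn triple there. The ring atoms of the pyridazine, in order, are C5, C8, N4, N7, C9 and C1. C8-N4, C8-C5, C9-N7 and C9-C1, all drawn single on the left, are ring bonds on the right, and so are N7-N4 and C5-C1, two of the double bonds of the left side.

The comparison is of electronic energies in the gas phase; the geometries come from B3LYP-D3(BJ)/def2-SVP and stay the same at both levels; each reaction energy is taken between the separate, relaxed molecules of the two sides. The reaction energy of this step is -57.8 kcal/mol at B3LYP-D3(BJ)/def2-SVP, -62.1 kcal/mol at B3LYP-D3(BJ)/def2-TZVP, a shift of -4.3 kcal/mol. Among the 44 steps counted for this class, the median shift is -4.2 kcal/mol and eight of ten fall between -4.5 kcal/mol and -4.0 kcal/mol; among those counted, this step lies inside that span. As to a further step of the class, take 4.2 kcal/mol off its reaction energy at B3LYP-D3(BJ)/def2-SVP to estimate the one at B3LYP-D3(BJ)/def2-TZVP, give or take 0.3 kcal/mol (how far the span above reaches from its median); such a margin covers the move from one level to the other and says nothing of the error left at the second. On this step: -57.8 kcal/mol less 4.2 kcal/mol gives -62.0 kcal/mol; the calculation at B3LYP-D3(BJ)/def2-TZVP has -62.1 kcal/mol, a gap of 0.1 kcal/mol, inside the margin.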